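Reading `C[C:9]1(C)[CH:6]=[CH:8][C:7](C2OCCO2)=[CH:1][S:2]1>>C[C:9](C)=[CH:6]/[CH:8]=[C:7](/C1OCCO1)[CH:1]=[S:2]`, the groups at the reacting atoms come first: C9, the saturated ring carbon, carries two methyl groups and is bonded to S2, and C1, the other neighbour of S2, carries one hydrogen. Next to C1 stands C7, which bears a five-membered ring with two oxygens, attached through the carbon between those oxygens. As drawn, from left to right, this step is a six-electron ring opening of a 2H-thiopyran, in which the bond from sulfur to the saturated ring carbon breaks, to an open-chain thiocarbonyl compound with a cis middle double bond. The reactant is a six-membered ring of one sulfur and five carbons, running S2, C9, C6, C8, C7, C1, with C6-C8 and C7-C1 drawn as its double bonds. Now the changes, bond by bond. S2-C9 breaks. C9-C6 rises to a double bond, C8-C7 rises to a double bond, and S2-C1 rises to a double bond. C6-C8 drops to a single bond, and C7-C1 drops to a single bond. In the open chain, S2 now bears C1 alone, as the sulfur of a terminal thiocarbonyl group, and C9 sits at the other end with its two methyl groups. Counted from the reactant at its lowest located minimum: electronic energies, gas phase, geometries from B3LYP-D3(BJ)/def2-SVP throughout. +1.1 kcal/mol: by so much this step's barrier moves from B3LYP/def2-SVP, 22.9 kcal/mol, to B3LYP-D3(BJ)/def2-SVP, 24.0 kcal/mol. The moves of 290 steps computed alike in its class have the median +0.1 kcal/mol; between -0.1 kcal/mol and +0.5 kcal/mol fall eight of ten moves: this step lies over the upper end of that span. At +0.1 kcal/mol the class's median move adds little, so the allowance matters most; on a next step computed alike the B3LYP/def2-SVP barrier and the class's median together estimate the barrier that B3LYP-D3(BJ)/def2-SVP would give, allowance 0.4 kcal/mol: eight of ten or more of the counted steps lay inside. By themselves this step's two barriers differ by 1.1 kcal/mol; adding the median gives 23.0 kcal/mol and leaves 1.0 kcal/mol: outside the allowance. The 290 steps counted include this step. On the same geometries the more reliable ωB97M-V/def2-TZVP gives this step a barrier of 31.6 kcal/mol.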